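Exam question: follow the reaction `CCO[C-:5]([C:3](C)=[CH2:1])[N+:6](C)=[CH2:4]>>CCO[C:5]1=[C:3](C)[CH2:1][CH2:4][N:6]1C` along its path from the reactant end to the product end.

Answer: begin with the groups on the reactant `[CH2:1]=[C:3](C)[C-:5](OCC)[N+:6](=[CH2:4])C`. C5 carries the ethoxy group through its oxygen, and it is bonded to both C3 and N6. C3 carries a methyl group and is double-bonded to the methylene end C1. N6 also carries a methyl group and is double-bonded to the other methylene end, C4. C5 is drawn with a minus sign and N6 with a plus sign. The five atoms C1, C3, C5, N6 and C4 form an open chain with a methylene end at each terminus.

The product `CCO[C:5]1=[C:3](C)[CH2:1][CH2:4][N:6]1C` contains a five-membered ring made of one nitrogen and four carbons, and it is drawn with neither sign. Its ring atoms, in order, are N6, C5, C3, C1 and C4. The ethoxy group stays on C5, and the methyl groups stay on C3 and N6.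

The step drawn here, read from left to right, is a 1,5-electrocyclisation of a C-vinyl azomethine ylide.

One bond forms, C4-C1, and it closes the ring. In the same step C5-C3 rises to a double bond, N6-C4 drops to a single bond and C3-C1 drops to a single bond. What remains open is the place of the transition state on the path and the height of the barrier.

Here the level is B3LYP-D3(BJ)/def2-SVP in the gas phase, energies are told in electronic energy and a barrier is measured from the minimum at the reactant end of the path, save where something else is named. Charges are IAO charges and bond orders are Wiberg bond orders in the IAO basis. The path runs in one stage.

The atoms to look at are the two methylene ends, C4 and C1. For this pair, at 1% of the stretch of the path in which the bonds change, the electronic energy at B3LYP-D3(BJ)/def2-SVP in the gas phase is 2.3 kcal/mol above the minimum at the reactant end of the path, with C4-C1 at 2.82 Å (bond order 0.23).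

Where does the transition state lie? The transition state is reached at 30% of the stretch of the path in which the bonds change.

How far has the bond change come there? Judged by how far the bond change has come at the transition state, 27% (under 40% early, over 60% late), the transition state is early; the per cent of the stretch says where it lies on the way, which is another measure.

How high is the barrier? The calculation gives a 5.0 kcal/mol barrier above the minimum at the reactant end of the path, in electronic energy at B3LYP-D3(BJ)/def2-SVP in the gas phase. Beside it stands a 4.4 kcal/mol barrier above the minimum at the reactant end of the path, in electronic energy at ωB97M-V/def2-TZVP//B3LYP-D3(BJ)/def2-SVP in the gas phase.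

At what point of the stretch does the new bond between C4 and C1 reach the midpoint of its change? C4-C1 reaches half of its change at 48% of the stretch of the path in which the bonds change.

Back at the ring-closing pair of atoms, C4 and C1, at 75% of the stretch of the path in which the bonds change, the electronic energy at B3LYP-D3(BJ)/def2-SVP in the gas phase is 13.2 kcal/mol below the minimum at the reactant end of the path, with C4-C1 at 1.99 Å (bond order 0.85).

The path goes on beyond the point at 75% of that stretch: the energy there is still 33.4 kcal/mol above the minimum at the product end of the path. The calculation gives a reaction energy that comes to -46.6 kcal/mol between the minima at the two ends of the path, in electronic energy at B3LYP-D3(BJ)/def2-SVP in the gas phase.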